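Two six-membered rings are compared here, the first drawn as `COC(=O)[C:8]1=[C:2](C)[CH2:5][S@@:4](=O)[O:7][CH2:6]1>>COC(=O)[C:8]([C:2](C)=[CH2:5])=[CH2:6].O=[S:4]=[O:7]` and the second as `COC(=O)C[C:8]1=[C:2](C)[CH2:5][S@:4](=O)[O:7][CH2:6]1>>COC(=O)C[C:8]([C:2](C)=[CH2:5])=[CH2:6].O=[S:4]=[O:7]`. In each ring C2 bears a methyl group, C2-C8 is the ring double bond, and the methylene carbons C5 and C6 are joined to S4 and O7. As drawn, C5-S4 and C6-O7 break and sulfur dioxide leaves. C5-C2, C8-C6 and S4-O7 rise to double bonds, and C2-C8 drops to a single bond, which leaves a diene.

What differs between the two? Only the group on C8: a methoxycarbonyl group in one member and a (methoxycarbonyl)methyl group in the other. C8 keeps all its drawn neighbours, and it stands next to C6, which loses its bond to O7. In the first member the ester is bonded directly to C8, and in the second a methylene stands between them.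

What should this change do to the barrier? The forecaster reasoned that a directly bonded ester would be conjugated with the ring double bond. It expected the forming diene to extend that conjugation at the transition state. A methylene spacer was thought to cut the ester off electronically. The forecaster concluded that the directly bonded ester would give the lower barrier, and it guessed a figure for the gap.

What follows is electronic energy at ωB97M-V/def2-TZVP on geometries from B3LYP-D3(BJ)/def2-SVP in the gas phase, with each barrier counted from the reactant at its lowest located minimum, wherever nothing else is named. The blind forecast that the methoxycarbonyl member would have the lower barrier holds: the barrier in electronic energy above the reactant at its lowest located minimum at ωB97M-V/def2-TZVP//B3LYP-D3(BJ)/def2-SVP in the gas phase for the methoxycarbonyl member, 20.9 kcal/mol, is lower than that for the (methoxycarbonyl)methyl member, 22.5 kcal/mol. On the size of the gap, the blind forecast of 1.5 kcal/mol for the gap by which the methoxycarbonyl member would lie below the other, both barriers taken in electronic energy above the reactant at its lowest located minimum at ωB97M-V/def2-TZVP//B3LYP-D3(BJ)/def2-SVP in the gas phase, came out 0.1 kcal/mol too small, which counts as a hit.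

With the ester moved one methylene away from C8, the barrier in electronic energy above the reactant at its lowest located minimum at ωB97M-V/def2-TZVP//B3LYP-D3(BJ)/def2-SVP in the gas phase of the (methoxycarbonyl)methyl member lies 1.6 kcal/mol above that of the methoxycarbonyl member. Beside that gap stands a second pair of barriers: the barrier in electronic energy above the reactant at its lowest located minimum at B3LYP-D3(BJ)/def2-SVP in the gas phase for the methoxycarbonyl member, 17.4 kcal/mol, and that for the (methoxycarbonyl)methyl member, 16.9 kcal/mol, are about the same.

Where do the two saddle points stand on their paths? Charges are IAO charges and bond orders are Wiberg bond orders in the IAO basis, at B3LYP-D3(BJ)/def2-SVP. The transition state is central in both members.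

The changed group stands on C8, next to C6. The bond to ask about now is C6-O7. C6-O7 at the transition state of the methoxycarbonyl member, 1.96 Å, is shorter than that bond at the transition state of the (methoxycarbonyl)methyl member, 2.01 Å.

The other breaking bond lies beyond C2, at C5. C5-S4 at the transition state of the methoxycarbonyl member, 2.33 Å, is longer than that bond at the transition state of the (methoxycarbonyl)methyl member, 2.23 Å.

How evenly do the two bonds go in the member with the directly bonded ester? At the transition state of the methoxycarbonyl member, C5-S4 and C6-O7 are about equally far along.

What do the reacting atoms carry? The two members are about the same in the charge on C5, the charge on C6, the charge on O7 and the charge on S4, all at the transition state.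

Where does the step end? The reaction energy in electronic energy between the separate, relaxed molecules of the two sides at ωB97M-V/def2-TZVP//B3LYP-D3(BJ)/def2-SVP in the gas phase for the methoxycarbonyl member, 9.9 kcal/mol, and that for the (methoxycarbonyl)methyl member, 10.0 kcal/mol, are about the same.

And the C5-S4 distance at the transition state, does it go along with the barrier here?

In this pair the lower barrier in electronic energy above the reactant at its lowest located minimum at ωB97M-V/def2-TZVP//B3LYP-D3(BJ)/def2-SVP in the gas phase goes with the longer C5-S4 distance at the transition state.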